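On seeing `[CH2:7]=[C:6](Br)[CH2:9][O:1][C:3](=[CH2:5])OC` and its product `[CH2:9]=[C:6](Br)[CH2:7][CH2:5][C:3](=[O:1])OC`, the forecaster thought of a sigmatropic rearrangement of an allyl vinyl ether passing through a single cyclic arrangement of the reacting atoms. The drawn structures set the frame. O1 links two fragments: on one side C3, which carries a methoxy group and the terminal methylene C5; on the other side the methylene C9, which is attached to C6, the carbon that bears the bromine and the terminal methylene C7. In the labelled form the step is `CO[C:3]([O:1][CH2:9][C:6](Br)=[CH2:7])=[CH2:5]>>CO[C:3](=[O:1])[CH2:5][CH2:7][C:6](Br)=[CH2:9]`. C5-C7 forms and O1-C9 breaks. Alongside, C3-O1 rises to a double bond and C9-C6 rises to a double bond. C5-C3 drops to a single bond, and C6-C7 drops to a single bond. The product is a methyl ester whose chain ends in the bromine-bearing alkene.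

The forecaster reasoned that the methoxy group on C3 would push electron density toward C5 and would stabilise positive character building up on C3 as O1-C9 stretches. It reasoned that this should make the transition state somewhat dissociative, with the breaking bond stretched a good way while the forming bond would still be long. The same effect was expected to bring the barrier below that of an unsubstituted allyl vinyl ether. The forecaster judged that the bromine on C6 would matter little, since it sits on neither end of a forming or breaking bond. A small inductive pull was expected to help O1 leave C9. The forecaster assumed that the chair shape would be the normal low-energy arrangement for such a step. As to the position of the saddle point along the way, the forecaster concluded that it would lie about midway between reactant and product.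

In the calculation, the reacting atoms form a ring of six atoms at the transition state, in a chair, and the path runs in one stage. Geometry comes next. The new carbon-carbon contact appears as C5-C7 at 2.34 Å at the transition state, against C5-C7 at 1.54 Å at the product end of the path. For this distance, the blind forecast of 2.30 Å for C5-C7 at the transition state came out 0.04 Å too short, which counts as a hit. The ether link starts with O1-C9 at 1.43 Å at the reactant end of the path, and the optimised saddle point has O1-C9 at 1.78 Å at the transition state. The forecast of 2.00 Å for O1-C9 came out 0.22 Å too long.

How far have the bonds changed at that geometry? A word on terms is needed here: by bond order is meant the Wiberg bond order in the IAO basis, by charge the IAO charge, at B3LYP-D3(BJ)/def2-SVP. The analysis assigns a bond order of 0.30 for C5-C7 at the transition state and a bond order of 0.54 for O1-C9. Around the rest of the ring it finds a bond order of 1.29 for C3-O1, a bond order of 1.30 for C9-C6 and a bond order of 1.48 for C5-C3, and the remaining member of the ring shows a bond order of 1.56 for C6-C7. Expressed as progress, C5-C7 stands at 30% of its change in bond order, and O1-C9 stands at 42% of its change in bond order. Over both, on average the two forming and breaking bonds stand at 36% of their change in bond order. Regarding the place of the saddle point on the way, the blind forecast that the transition state would be central does not hold: the saddle point is early.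

The charges on the atoms that part can be followed from one end of the path to the saddle point. The oxygen goes from O1 with a charge of -0.36 e at the reactant end of the path to O1 with a charge of -0.42 e at the transition state. Its partner goes from C9 with a charge of -0.04 e at the reactant end of the path to C9 with a charge of -0.11 e at the transition state.

There remain the energies, for which a convention must be fixed: barriers are counted from the reactant at its lowest located minimum; unless something else is named they are given in electronic energy, in the gas phase, at M06-2X/def2-TZVP//B3LYP-D3(BJ)/def2-SVP. The overall change comes out as a reaction energy of -34.6 kcal/mol in electronic energy between the separate, relaxed molecules of the two sides at M06-2X/def2-TZVP//B3LYP-D3(BJ)/def2-SVP in the gas phase. The climb to the chair saddle point amounts to a barrier of 26.0 kcal/mol in electronic energy above the reactant at its lowest located minimum at M06-2X/def2-TZVP//B3LYP-D3(BJ)/def2-SVP in the gas phase. Set against this value, the blind forecast of 24.0 kcal/mol for the barrier in electronic energy above the reactant at its lowest located minimum at M06-2X/def2-TZVP//B3LYP-D3(BJ)/def2-SVP in the gas phase came out 2.0 kcal/mol too low, which counts as a hit.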